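In `Cl[CH2:8]/[CH:6]=[CH:7]\[CH:5]=[CH2:2]>>Cl/[CH:8]=[CH:6]\[CH:7]=[CH:5]/[CH3:2]`, a chlorine atom sits on C8, one of the two reacting carbons; C8 is a saturated carbon that also bears H8 and a second hydrogen, and its fourth bond runs to the alkene carbon C6. As drawn, from left to right, this step is a [1,5]-sigmatropic hydrogen shift.

The other reacting carbon, C2, is a methylene end, doubly bonded to C5 and bearing two hydrogens of its own. Nothing but hydrogen sits on C2, and the chlorine atom is the one substituent on the whole chain. The reactant is an open chain of five carbons, read in the order C8, C6, C7, C5, C2. It holds two double bonds, C6-C7 and C5-C2, joined through the single bond C7-C5, so it is a conjugated diene with a chloromethyl group on one end. The three inner carbons, C6, C7 and C5, each bear one hydrogen. As drawn, the double bond between C6 and C7 is cis, with C8 and C5 on the same side of it. Neither structure carries a formal charge.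

One bond breaks and one forms: H8-C8 breaks, and H8-C2 forms at the far end of the chain. The carbon skeleton stays whole, and the four bonds along it change their order. C8-C6 rises to a double bond, and so does C7-C5. C6-C7 drops to a single bond, and C5-C2 drops to a single bond. The bond between chlorine and C8 stands on both sides of the arrow.

What is new in the product is at its two ends: C8 is now an alkene carbon bearing chlorine and one hydrogen, and C2 is a methyl carbon with the former H8 as its third hydrogen. Both new double bonds are drawn cis.

In this class one molecule passes through the saddle point; level, geometries and harmonic frequencies: B3LYP-D3(BJ)/def2-SVP; an ideal gas, 298.15 K, 1 atm; barriers count from the reactant at its lowest located minimum. From electronic to Gibbs free energy a barrier adds three changes: zero-point energy, thermal enthalpy, and entropy times minus the temperature. The barrier goes from 36.6 kcal/mol in electronic energy to 35.3 kcal/mol in free energy: by -1.3 kcal/mol. 610 reactions of the class are counted: their median correction is -1.9 kcal/mol, and four of five run from -2.9 kcal/mol to -1.1 kcal/mol; here it lies inside that range. What to try on a further reaction of the class: take off 1.9 kcal/mol, allow a margin of 1.0 kcal/mol; at least four cases in five stayed inside that. For this reaction the median correction gives 34.7 kcal/mol, the computed barrier 35.3 kcal/mol: a gap of 0.6 kcal/mol, inside the margin.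

How often such an estimate holds was counted on some computed cases of the class; for further cases it may hold less often.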